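Here is the step: `[Rh+2:1]<-1<-2<-3<-4([O:2]C(=[O:3])C)(<-[cH]5[cH-]4[cH]1[cH]3[cH]52)<-[n:6]1c(nc(cc1C(F)(F)F)Nc1cccc(Cl)c1)-c1cncc[cH:5]1>>[Rh+2:1]<-1<-2<-3<-4<-5(<-[cH-]6[cH]1[cH]4[cH]2[cH]36)([c:5]1c(-c2[n:6]5c(cc(Nc3cc(ccc3)Cl)n2)C(F)(F)F)cncc1)<-[O:2]=C(C)[OH:3]`. OrbMol v2 (a neural network potential) yielded energies and coordinates. I begin at the far end of the drawing, at the chlorine on the phenyl ring. From that ring an amine nitrogen leads me to a six-membered ring with two nitrogens. That ring carries a trifluoromethyl group on the carbon beside N6. The carbon between its two nitrogens carries a pyridine ring, and on that ring I find C5 with H5 attached. I go back to N6, and from N6 I step onto Rh1. Now I am at the metal. An arrow marks a ligand atom that lends electrons to the metal, and neighbouring carbons with arrows are held side-on as one unit. I read the ligands next. In the starting complex Rh1 carries cyclopentadienyl and acetate. The acetate sits on the metal through O2, and O3 is its other oxygen. I turn to the atoms that move. By the drawing, Rh1-C5 and H5-O3 form, and C5-H5 breaks. The step is a carbon-hydrogen cleavage at rhodium in which a bound carboxylate takes the hydrogen.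

The drawing leaves some things open. Is C5 within reach of the metal before anything moves? It is not drawn, but at the start C5 is in contact with Rh1. How far does the metal have to pull C5 in, and where is H5 at the top? Does the metal keep N6 and O2 on the way? What does the climb cost, and where does the step end?

I follow the moving atoms first. Rh1-C5 is 2.65 Å at the outset, 2.24 Å at the top and 2.01 Å at the finish. At the outset C5-H5 is 1.08 Å, at the top 1.27 Å. H5-O3 is 1.42 Å at the top and 0.98 Å at the finish. At the top H5 sits between C5 and O3. At the top the angle C5-H5-O3 comes to 159°. The angle O2-Rh1-C5 is 101° at the top. At the finish a five-membered ring holds Rh1, N6 and C5. At the top the angle N6-Rh1-C5 is 79°, at the finish 79°. Now I check the two holds on the metal. At the outset Rh1-N6 is 2.12 Å, at the top 2.13 Å, at the finish 2.15 Å. Rh1-O2 is 2.02 Å at the outset, 2.06 Å at the top and 2.14 Å at the finish.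

Last come the energies. OrbMol v2 was fitted to ωB97M-V/def2-TZVPD, and a small network trained at that level on similar steps corrected its electronic energies. Zero-point energy is left out of the electronic energies, and a hydrogen moves in this step. Barriers count from the first minimum, in gas-phase electronic energy. The step crosses a saddle point 9.3 kcal/mol above the start. The barrier comes from a single starting conformer. The step ends 15.3 kcal/mol below its start. The system is a cation with one charge, computed without a counterion. The start is the form with one carboxylate arm free, and the cost of reaching it from the chelate is left out.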